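Start with the groups at the reacting atoms, and read them off the reactant, `FC(F)(F)c1cccc(/[CH:2]=[CH:7]/[CH2:9][N:8]=[N+:5]=[N-:3])c1`, and the product, `FC(F)(F)c1cccc([C@@H:2]([N:3]=[N+:5]=[N-:8])[CH:7]=[CH2:9])c1`. The step drawn here, read from left to right, is a [3,3]-sigmatropic shift of an allylic azide (Winstein rearrangement).

What do you find at C2 in the reactant? It carries one hydrogen and a benzene ring, and it is joined to C7 by a double bond, drawn with the ring and C9 trans across it. Where is the trifluoromethyl group? It stands on that ring, meta to the ring carbon that bears C2. C7 carries one hydrogen and links C2 to C9, a methylene carbon. What sits on C9? The azide group, attached through N8. You can follow its three nitrogens along the chain as N8, N5 and N3, with a formal plus charge on the central N5 and a formal minus charge on the terminal N3.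

Which bonds must change? N3-C2 forms and N8-C9 breaks. C9-C7 rises to a double bond, and C7-C2 drops to a single bond.

What do you see in the product? C2 now bears the azide through N3, next to its hydrogen, the ring and C7, and it is a stereocentre, drawn with one configuration. C7 and C9 form a vinyl group, with C9 as its methylene end. The formal minus charge of the azide stands on N8, the terminal nitrogen here.

One level serves throughout, B3LYP-D3(BJ)/def2-SVP, and the energies are electronic; as its zero a barrier has the reactant at its lowest located minimum; no structure was relaxed in a solvent model: each such model acts on the gas-phase geometries as they are. This step's barrier stands at 25.6 kcal/mol in the gas phase and at 24.5 kcal/mol in a conductor-like polarizable continuum model of toluene: a change of -1.1 kcal/mol. With 140 steps of this class counted, the shifts centre on a median of -0.9 kcal/mol, with eight of ten inside -1.4 kcal/mol to -0.4 kcal/mol; this step, itself counted, lies within that span. When a further step of the class is taken up, the estimate of the barrier in the conductor-like model of toluene is the value in the gas phase less 0.9 kcal/mol, in most cases within 0.5 kcal/mol (so far does the span reach from its median); the margin is as wide as the shift scatters in the class and says nothing of a model's accuracy; at 0.5 kcal/mol the margin is over half of the median's 0.9 kcal/mol: the rule says which way the barrier shifts rather than how far. Worked through for this step, 25.6 kcal/mol less 0.9 kcal/mol equals 24.7 kcal/mol; in the conductor-like model of toluene the calculation finds 24.5 kcal/mol; the gap, 0.2 kcal/mol, lies inside the margin; without the 0.9 kcal/mol of the rule the gap is 1.1 kcal/mol.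

How often such an estimate holds was counted on some computed cases of the class; for further cases it may hold less often.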